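`C/[CH:2]=[C:3](/N)[N:9](N)[C:7]#N`

One bond has to be made, C2-C7, and one has to be broken, N9-C7. The cyano carbon C7 leaves the nitrogen N9 and ends up on the carbon C2, so the cyano group moves across the three-atom chain C2, C3, N9. The step as a whole is `C/[CH:2]=[C:3](/N)[N:9](N)[C:7]#N>>C[CH:2]([C:7]#N)/[C:3](N)=[N:9]/N`.

What happens to the chain between the two ends? In the reactant `C/[CH:2]=[C:3](/N)[N:9](N)[C:7]#N` the drawn double bond lies between C2 and C3, and N9 is singly bonded to C3. In the product `C[CH:2]([C:7]#N)/[C:3](N)=[N:9]/N` C2-C3 drops to a single bond and C3-N9 rises to a double bond. The methyl group on C2, the amino group on C3 and the amino group on N9 stay where they are.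

What shape does the saddle point take? C7 must be in reach of both N9 and C2 while C3 links these two, and the reacting atoms C2, C3, N9 and C7 form a ring of four atoms at the transition state.

Where do the structures come from? The saddle point and the minima on both sides of it were optimised at B3LYP-D3(BJ)/def2-SVP in the gas phase; every other level is a single point on those structures. One convention is needed for the energies: unless something else is named, an energy here is an electronic energy at B3LYP-D3(BJ)/def2-SVP in the gas phase, and a barrier is counted from the minimum at the reactant end of the path.

How high is the barrier, and how does the number change with the level? For the migration of the cyano group, keeping the structures of the saddle point and of the minima on both sides as B3LYP-D3(BJ)/def2-SVP gave them, the barrier in electronic energy above the minimum at the reactant end of the path in the gas phase is 36.7 kcal/mol at B3LYP-D3(BJ)/def2-SVP, 36.4 kcal/mol at B3LYP/def2-SVP and 39.5 kcal/mol at M06-2X/def2-TZVP.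

What does the step give back at the geometry's own level? Between `C/C=C(/N)N(N)C#N` and `CC(C#N)/C(N)=N/N` the calculation finds a -19.9 kcal/mol reaction energy in electronic energy between the minima at the two ends of the path at B3LYP-D3(BJ)/def2-SVP in the gas phase. The second level yields a -20.2 kcal/mol reaction energy in electronic energy between the minima at the two ends of the path at B3LYP/def2-SVP//B3LYP-D3(BJ)/def2-SVP in the gas phase. At the third level comes a -22.7 kcal/mol reaction energy in electronic energy between the minima at the two ends of the path at M06-2X/def2-TZVP//B3LYP-D3(BJ)/def2-SVP in the gas phase.

How do the barriers shift against the geometry's own level? For the level of the same name without its added term, going from B3LYP-D3(BJ)/def2-SVP to B3LYP/def2-SVP//B3LYP-D3(BJ)/def2-SVP, in electronic energy in the gas phase, moves the barrier, counted from the minimum at the reactant end of the path, by 0.3 kcal/mol, which counts as about the same. For the remaining level, going from B3LYP-D3(BJ)/def2-SVP to M06-2X/def2-TZVP//B3LYP-D3(BJ)/def2-SVP, in electronic energy in the gas phase, raises the barrier, counted from the minimum at the reactant end of the path, by 2.9 kcal/mol.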